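The question is how the azide and the alkyne below combine, where the transition state lies on the path and how high the barrier is. In the azide `N#CC[N:9]=[N+:4]=[N-:5]` the nitrogen N9 carries a methylene group, and that methylene carries the cyano group; N4 is drawn with the positive formal charge and the terminal N5 with the negative one. In the alkyne `COC(=O)C[C:3]#[C:7]C` C7 carries a methyl group, while C3 carries a methylene group that leads on to the methyl ester group. The product `COC(=O)C[c:3]1[n:5][n:4][n:9](CC#N)[c:7]1C` holds a five-membered ring of three nitrogen atoms and two carbon atoms. As drawn, from left to right, this step is a 1,3-dipolar cycloaddition of an azide to an alkyne.

Two bonds form: N9-C7 joins the nitrogen bearing the cyanomethyl group to the carbon bearing the methyl group, and N5-C3 joins the terminal nitrogen to the carbon bearing the ester side chain. The ring as drawn runs C3, N5, N4, N9, C7 and back to C3, so C3 and C7 stay joined. In the reactants N9-N4 and N4-N5 are drawn double and C7-C3 is drawn triple; the product has them as bonds of the ring. In the product N9 still carries the cyanomethyl group, C3 the methylene group with the ester group and C7 the methyl group.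

The path has a single stage. Unless the sentence names something else, read every energy as electronic energy at B3LYP-D3(BJ)/def2-SVP in the gas phase and every barrier as measured from the complex of the two partners. Bond orders are Wiberg bond orders in the IAO basis. Along the path, the two distances to read are N9-C7 and N5-C3. 3% of the way along the stretch of the path in which the bonds change, the electronic energy at B3LYP-D3(BJ)/def2-SVP in the gas phase lies 15.3 kcal/mol above the complex of the two partners; N9-C7 measures 2.53 Å (bond order 0.07), N5-C3 measures 2.48 Å (0.08).

Where does the transition state lie? 26% of the stretch of the path in which the bonds change lies before the transition state. How high is the barrier? The calculation gives a barrier of 18.9 kcal/mol at B3LYP-D3(BJ)/def2-SVP in the gas phase, in electronic energy, above the complex of the two partners. Beside it stands a barrier of 23.2 kcal/mol at ωB97M-V/def2-TZVP//B3LYP-D3(BJ)/def2-SVP in the gas phase, in electronic energy, above the complex of the two partners. How far have the forming bonds come at the transition state? The two forming bonds have made 19% of their change in bond order at the transition state, on average: by that measure (under 40% early, over 60% late) it is early; where it lies on the way, in per cent of the stretch, is another measure.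

Then look again at N9-C7 and N5-C3, the two bonds that close the ring. 50% of the way along the stretch of the path in which the bonds change, the electronic energy at B3LYP-D3(BJ)/def2-SVP in the gas phase lies 10.7 kcal/mol above the complex of the two partners; N9-C7 measures 2.08 Å (bond order 0.49), N5-C3 measures 1.82 Å (0.67).

The path goes on beyond the point at 50% of that stretch: the energy there is still 80.5 kcal/mol above the minimum at the product end of the path. The step has a -69.8 kcal/mol reaction energy at B3LYP-D3(BJ)/def2-SVP in the gas phase, in electronic energy, between the minima at the two ends of the path.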